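What sits on the reacting atoms? The step as drawn is `N[C:9](N)=[N:4]O.C[C:2](N)=[O:1]>>C[C:2]1(N)[O:1][C:9](N)(N)[N:4]1O`. C9 carries two amino groups and a double bond to N4, and N4 carries a hydroxyl group. C2 carries a methyl group, an amino group and a double bond to O1. Both molecules are drawn neutral, and neither holds a ring.

A class here gathers steps in which the same bonds change; in this step a carbon-nitrogen bond forms, a carbon-oxygen bond forms, a carbon-nitrogen double bond becomes a single bond and a carbon-oxygen double bond becomes a single bond; its fellow members are steps that start from two molecules, from a public data set, recomputed here. The class takes in which changing bonds share an atom and leaves out all else in a structure; in size the members go up to 9 non-hydrogen atoms.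

Which atom of one molecule meets which atom of the other? N4, in the molecule with the hydroxyl group, takes C2 of the molecule with the methyl group as a new partner, and C2-N4 forms. O1 takes C9 as a new partner, and O1-C9 forms.

What becomes of the two double bonds? C2-O1 drops to a single bond, and C9-N4 drops to a single bond.

What shape do the reacting atoms take at the saddle point? C2, O1, C9 and N4 form a ring of four atoms there.

What is new in the product? `C[C:2]1(N)[O:1][C:9](N)(N)[N:4]1O` holds a new ring running from C2 through O1, C9 and N4 and back to C2. C2 now bears a methyl group, an amino group, O1 and N4, all through single bonds. C9 now bears two amino groups, O1 and N4, and N4 bears C2, C9 and the hydroxyl oxygen.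

Electronic energies in the gas phase, barriers from the separated molecules; both levels on geometries from B3LYP-D3(BJ)/def2-SVP.

34.5 kcal/mol at B3LYP-D3(BJ)/def2-SVP, 36.9 kcal/mol at ωB97M-V/def2-TZVP: this step's barrier moves by +2.4 kcal/mol between the two. Eight of ten of the 88 steps of its class computed alike show a move between -0.4 kcal/mol and +2.4 kcal/mol, with a median of +1.0 kcal/mol: this step lies at the upper edge of that span. The class's median move, +1.0 kcal/mol, is smaller than the allowance, so it is the allowance that counts; the barrier at ωB97M-V/def2-TZVP of a next step computed alike is estimated by its barrier at B3LYP-D3(BJ)/def2-SVP with the class's median added, give or take 1.4 kcal/mol: it held in eight of ten or more of these steps. With nothing added this step's barriers at B3LYP-D3(BJ)/def2-SVP and at ωB97M-V/def2-TZVP lie 2.4 kcal/mol apart; the sum with the median, 35.5 kcal/mol, is 1.4 kcal/mol off, within the allowance. This step is one of the 88 steps counted.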